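The question: for `COC(=O)[N:8]=[N+:1]=[N-:3].CO[C:7]#[C:2]C>>COC(=O)[n:8]1[n:1][n:3][c:7](OC)[c:2]1C`, how high is the barrier at each of several levels of theory, all evaluated on one set of optimised structures?

Two bonds have to be made, N8-C2 and N3-C7. The azide end of the first molecule carries a formal positive charge on N1 and a formal negative charge on N3, and N8 bears the ester group. In the second molecule, C7 bears the methoxy group and C2 bears the methyl group, and C2-C7 is drawn as a triple bond. The product holds a ring of five atoms, running N8, N1, N3, C7, C2, and each of the three groups stays on its atom. The step drawn here, read from left to right, is a 1,3-dipolar cycloaddition of an azide to an alkyne.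

The saddle point and the minima on both sides were optimised at B3LYP-D3(BJ)/def2-SVP; every other level is a single point on those structures. What barrier stands in the way of this ring closure at each level, what reaction energy belongs with it, and how far does each barrier lie from the value at the level of the optimisation?

Unless something else is named, barriers are counted from the separated molecules and given in electronic energy, in the gas phase, at B3LYP-D3(BJ)/def2-SVP. The starting value for this step is a 16.3 kcal/mol barrier in electronic energy above the separated molecules at B3LYP-D3(BJ)/def2-SVP in the gas phase. The first single point yields a 20.7 kcal/mol barrier in electronic energy above the separated molecules at PBE0-D3(BJ)/def2-TZVP//B3LYP-D3(BJ)/def2-SVP in the gas phase. Next comes a 23.9 kcal/mol barrier in electronic energy above the separated molecules at ωB97M-V/def2-TZVP//B3LYP-D3(BJ)/def2-SVP in the gas phase. The third single point gives the step a 25.8 kcal/mol barrier in electronic energy above the separated molecules at ωB97X-D/def2-TZVP//B3LYP-D3(BJ)/def2-SVP in the gas phase.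

Now the far end of the path, where the ring stands complete. The optimisation level returns a -76.0 kcal/mol reaction energy in electronic energy between the separate, relaxed molecules of the two sides at B3LYP-D3(BJ)/def2-SVP in the gas phase. The first single point yields a -77.8 kcal/mol reaction energy in electronic energy between the separate, relaxed molecules of the two sides at PBE0-D3(BJ)/def2-TZVP//B3LYP-D3(BJ)/def2-SVP in the gas phase. The second comes out with a -75.4 kcal/mol reaction energy in electronic energy between the separate, relaxed molecules of the two sides at ωB97M-V/def2-TZVP//B3LYP-D3(BJ)/def2-SVP in the gas phase. The third comes out with a -73.5 kcal/mol reaction energy in electronic energy between the separate, relaxed molecules of the two sides at ωB97X-D/def2-TZVP//B3LYP-D3(BJ)/def2-SVP in the gas phase.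

That leaves the shifts of the barrier, taken in the same order. For the first single point, going from B3LYP-D3(BJ)/def2-SVP to PBE0-D3(BJ)/def2-TZVP//B3LYP-D3(BJ)/def2-SVP, in electronic energy in the gas phase, raises the barrier, counted from the separated molecules, by 4.4 kcal/mol. For the second, going from B3LYP-D3(BJ)/def2-SVP to ωB97M-V/def2-TZVP//B3LYP-D3(BJ)/def2-SVP, in electronic energy in the gas phase, raises the barrier, counted from the separated molecules, by 7.6 kcal/mol. For the third, going from B3LYP-D3(BJ)/def2-SVP to ωB97X-D/def2-TZVP//B3LYP-D3(BJ)/def2-SVP, in electronic energy in the gas phase, raises the barrier, counted from the separated molecules, by 9.5 kcal/mol.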